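Start with what is drawn: `COC(=O)C[C:8]1=[CH:1][CH2:5][C:2]1=O>>COC(=O)C[C:8]([CH:1]=[CH2:5])=[C:2]=O`. The reactant is a four-membered ring. C2 carries the carbonyl oxygen, and C8 carries the side chain, a methylene joined to the methyl ester group. C1 holds one hydrogen, and C5 is a ring methylene.

What has to change? The C2-C5 bond breaks. C1-C5 rises to a double bond, C2-C8 rises to a double bond, and C8-C1 drops to a single bond.

The step drawn here, read from left to right, is an electrocyclic ring opening of a cyclobutenone to a vinylketene.

What would you expect from the structures alone? The forecaster reasoned that opening the ring would release energy. It reasoned that the ketene would cost energy and that the conjugated ring enone would be lost. It concluded that these effects would largely cancel and leave the open form above the ring. The ester side chain was thought to offer no strong push or pull. The forecaster reasoned that openings of this kind would need elevated temperature. It inferred a matching barrier and expected the side chain to lower it only slightly.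

So how high is the climb? Note the convention: what follows is electronic energy at ωB97M-V/def2-TZVP on geometries from B3LYP-D3(BJ)/def2-SVP in the gas phase wherever nothing else is named, with each barrier counted from the reactant at its lowest located minimum. For this saddle point, the calculation gives a barrier in electronic energy above the reactant at its lowest located minimum at ωB97M-V/def2-TZVP//B3LYP-D3(BJ)/def2-SVP in the gas phase that comes to 30.9 kcal/mol.

The blind forecast of 32.0 kcal/mol for the barrier in electronic energy above the reactant at its lowest located minimum at ωB97M-V/def2-TZVP//B3LYP-D3(BJ)/def2-SVP in the gas phase was 1.1 kcal/mol too high, which counts as a hit.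

Now change the kind of energy, and keep your eye on the saddle point. With zero-point energy included, you have a barrier in electronic energy with zero-point energy above the reactant at its lowest located minimum at ωB97M-V/def2-TZVP//B3LYP-D3(BJ)/def2-SVP in the gas phase that comes to 29.4 kcal/mol.

The enthalpy of activation is the heat content of the saddle point minus that of the reactant, with zero-point and thermal energy included. Here you find a barrier in enthalpy above the reactant at its lowest located minimum at ωB97M-V/def2-TZVP//B3LYP-D3(BJ)/def2-SVP in the gas phase that comes to 29.4 kcal/mol.

Turn to free energy, and you reach a barrier in free energy (harmonic, 1 atm) above the reactant at its lowest located minimum at ωB97M-V/def2-TZVP//B3LYP-D3(BJ)/def2-SVP in the gas phase that comes to 29.3 kcal/mol. The low-mode treatment brings a barrier in free energy (low modes after Grimme, 1 atm) above the reactant at its lowest located minimum at ωB97M-V/def2-TZVP//B3LYP-D3(BJ)/def2-SVP in the gas phase that comes to 29.4 kcal/mol. And the standard state? You get a barrier in free energy (harmonic, 1 M) above the reactant at its lowest located minimum at ωB97M-V/def2-TZVP//B3LYP-D3(BJ)/def2-SVP in the gas phase that comes to 29.3 kcal/mol, and with both changes a barrier in free energy (low modes after Grimme, 1 M) above the reactant at its lowest located minimum at ωB97M-V/def2-TZVP//B3LYP-D3(BJ)/def2-SVP in the gas phase that comes to 29.4 kcal/mol. How large is that step from the bare energy on the geometry's own footing? Going from electronic energy to free energy (harmonic, 1 atm) at B3LYP-D3(BJ)/def2-SVP in the gas phase lowers the barrier, counted from the reactant at its lowest located minimum, by 1.6 kcal/mol.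

Now the level of theory. Keeping the structures of the saddle point and of the minima on both sides as B3LYP-D3(BJ)/def2-SVP gave them, the barrier in electronic energy above the reactant at its lowest located minimum in the gas phase is 27.8 kcal/mol at B3LYP-D3(BJ)/def2-SVP, 29.1 kcal/mol at B3LYP/6-31G(d), 31.8 kcal/mol at ωB97X-D/6-311+G(d,p) and 30.9 kcal/mol at ωB97M-V/def2-TZVP. How far does each move? In electronic energy in the gas phase, the change from B3LYP-D3(BJ)/def2-SVP to B3LYP/6-31G(d)//B3LYP-D3(BJ)/def2-SVP raises the barrier, counted from the reactant at its lowest located minimum, by 1.3 kcal/mol. Likewise, in electronic energy in the gas phase, the change from B3LYP-D3(BJ)/def2-SVP to ωB97X-D/6-311+G(d,p)//B3LYP-D3(BJ)/def2-SVP raises the barrier, counted from the reactant at its lowest located minimum, by 4.0 kcal/mol.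

Solvent comes last. Going from the gas phase to a conductor-like polarizable continuum model of acetonitrile at B3LYP-D3(BJ)/def2-SVP, in electronic energy, moves the barrier, counted from the reactant at its lowest located minimum, by 0.3 kcal/mol, which counts as about the same. Next, going from the gas phase to a conductor-like polarizable continuum model of toluene at B3LYP-D3(BJ)/def2-SVP, in electronic energy, moves the barrier, counted from the reactant at its lowest located minimum, by 0.2 kcal/mol, which counts as about the same. Finally, going from the gas phase to the SMD (solvation model based on density) continuum model of toluene at B3LYP-D3(BJ)/def2-SVP, in electronic energy, raises the barrier, counted from the reactant at its lowest located minimum, by 1.2 kcal/mol.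

Where does the step lead? The path ends with a reaction energy in electronic energy between the minima at the two ends of the path at ωB97M-V/def2-TZVP//B3LYP-D3(BJ)/def2-SVP in the gas phase that comes to 2.4 kcal/mol. The geometry's own functional gives a reaction energy in electronic energy between the minima at the two ends of the path at B3LYP-D3(BJ)/def2-SVP in the gas phase that comes to 0.0 kcal/mol. The two sides show a reaction energy in electronic energy between the separate, relaxed molecules of the two sides at ωB97M-V/def2-TZVP//B3LYP-D3(BJ)/def2-SVP in the gas phase that comes to 1.1 kcal/mol.

The blind forecast of 7.0 kcal/mol for the reaction energy in electronic energy between the separate, relaxed molecules of the two sides at ωB97M-V/def2-TZVP//B3LYP-D3(BJ)/def2-SVP in the gas phase was 5.9 kcal/mol too high.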